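`c1ccc(O[C:4](/[CH:3]=[CH:1]\[CH:9]=[CH2:8])=[CH2:7])cc1>>c1ccc(O[C:4]2=[CH:3][CH:1]=[CH:9][CH2:8][CH2:7]2)cc1`

`NC(=O)[C:4](/[CH:3]=[CH:1]\[CH:9]=[CH2:8])=[CH2:7]>>NC(=O)[C:4]1=[CH:3][CH:1]=[CH:9][CH2:8][CH2:7]1`

As drawn, from left to right, either reaction is a 6 pi electrocyclic ring closure.

The same carbon chain runs through the phenoxy member and the carbamoyl member: C7, C4, C3, C1, C9 and C8 in a row, with double bonds drawn at C4-C7, C1-C3 and C8-C9. Each reactant is thus an open-chain conjugated triene, and the C1-C3 double bond is drawn cis, with C4 and C9 on the same side of it. C7 and C8, both methylene carbons, are the two ends of the chain. In both reactions the new bond C8-C7 forms between these ends, and no bond breaks. As drawn, C4-C7, C1-C3 and C8-C9 each drop to a single bond, while C3-C4 and C9-C1 each rise to a double bond. The one group that differs stands on C4. In the phenoxy member it is a phenoxy group, joined to C4 through its oxygen atom. In the carbamoyl member it is a carbamoyl group, joined to C4 through its carbonyl carbon. C4 is no partner in the new bond; it is the direct neighbour of C7, one of the two atoms joined. Each product is a cyclohexadiene with a ring of six carbons, double bonds at C3-C4 and C9-C1, methylene carbons at C7 and C8, and the group on C4.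

A barrier means, for both members, the height above the reactant at its lowest located minimum; no structure is optimised anew in the solvent model: the geometries are the gas-phase ones; electronic energy and the level B3LYP-D3(BJ)/def2-SVP apply to every barrier here; at 1.0 kcal/mol or less a gap counts as too close to call.

In the gas phase, the phenoxy member has a barrier of 26.9 kcal/mol and the carbamoyl member one of 24.3 kcal/mol; the gap is 2.6 kcal/mol, and the lower barrier is the carbamoyl member's.

For the phenoxy member the barrier in a conductor-like polarizable continuum model of toluene is 26.8 kcal/mol, for the carbamoyl member it is 24.0 kcal/mol; between the two lies a gap of 2.8 kcal/mol, the carbamoyl member being the lower.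

With the change of medium the phenoxy member's barrier moves by -0.1 kcal/mol and the carbamoyl member's by -0.3 kcal/mol; the gap between the two, counted as the carbamoyl member's barrier less the phenoxy member's, changes from -2.6 kcal/mol to -2.8 kcal/mol, by 0.2 kcal/mol.

Over 108 counted pairs, made of 88 reactions of this class, the median size of a barrier's move is 0.1 kcal/mol, that of a gap's move 0.1 kcal/mol; 0.3 kcal/mol or less is the move of eight gaps in ten; counted over the 74 pairs whose gap is called in the gas phase: the same order in the conductor-like model of toluene in 70, the other order in none, too close to call in 4; the count takes in this pair too.

If a further pair of this class is in question, the gap in the gas phase stands for the gap in the conductor-like model of toluene, give or take 0.3 kcal/mol in eight cases of ten; a single barrier moves no further here than a gap: 0.1 kcal/mol in the median against 0.1 kcal/mol; these numbers leave aside how near the continuum model comes to the truth.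

Here the gap moves by 0.2 kcal/mol, which is within the allowance of 0.3 kcal/mol; the carbamoyl member has the lower barrier in the gas phase and in the conductor-like model of toluene alike: the order holds.

How often such an estimate holds was counted on some computed cases of the class; for further cases it may hold less often.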